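The reactant `[N:9]#[C:4][C@H:7]1CN1` carries a cyano group on C7, a carbon of a three-membered ring whose other members are a methylene carbon and a nitrogen bearing one hydrogen. C7 itself holds one hydrogen and is a stereocentre. The cyano carbon C4 is attached to C7, and N9 stands at the outer end of the triple bond. In the product `[C-:4]#[N+:9][C@H:7]1CN1` the same two-atom unit is attached the other way round, with a formal positive charge on N9 and a formal negative charge on C4. Written with labels, the step is `C1N[C@H:7]1[C:4]#[N:9]>>C1N[C@H:7]1[N+:9]#[C-:4]`. Two bonds are involved: C4-C7 breaks and N9-C7 forms, while the drawn triple bond between C4 and N9 stays. The reacting atoms C7, C4 and N9 form a ring of three atoms at the transition state.

What would one expect from these structures alone? The forecaster reasoned that giving up a strong carbon-carbon bond while the new bond to nitrogen is still incomplete should be costly. It reasoned that the small ring at C7 and the lone pair of the ring nitrogen might ease the shift somewhat, and it expected a high barrier all the same. The forecaster assumed that the product lies above the reactant in energy, so that the transition state would be late. The forecaster pictured C7 swinging away from C4 before it could approach N9, so C4-C7 was expected to change before N9-C7. It expected a smooth passage in one stage with no intermediate.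

Two conventions are needed to follow the path. On the energies, what follows is electronic energy at B3LYP-D3(BJ)/def2-SVP in the gas phase wherever nothing else is named, with each barrier counted from the minimum at the reactant end of the path. On the bonding, the bond orders are of Wiberg's kind, in the IAO basis and the charges are IAO charges.

The place to look at the reactant end is the distance from N9 to C7 across the cyano group, set beside the bond from C7 to C4. The calculation gives the following there: at 1% of the stretch of the path in which the bonds change the electronic energy at B3LYP-D3(BJ)/def2-SVP in the gas phase is 37.5 kcal/mol above the minimum at the reactant end of the path, with N9-C7 at 2.25 Å (bond order 0.04), C4-C7 at 1.52 Å (0.97).

Next comes the question of where the top of the path stands. According to the calculation, the transition state lies at 37% of the stretch of the path in which the bonds change. The climb to it comes out in the calculation as a barrier of 63.1 kcal/mol in electronic energy above the minimum at the reactant end of the path at B3LYP-D3(BJ)/def2-SVP in the gas phase. On the same geometries the calculation gives a barrier of 58.7 kcal/mol in electronic energy above the minimum at the reactant end of the path at ωB97M-V/def2-TZVP//B3LYP-D3(BJ)/def2-SVP in the gas phase. On the height, the blind forecast of 60.0 kcal/mol for the barrier in electronic energy above the minimum at the reactant end of the path at B3LYP-D3(BJ)/def2-SVP in the gas phase came out 3.1 kcal/mol too low. On the position, the blind forecast that the transition state would be late does not hold: judged by how far the bond changes have come, the transition state is central.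

Do the two bonds change one after the other? The calculation finds that C4-C7 is half changed at 40% of the stretch of the path in which the bonds change, and that N9-C7 is half changed at 45% of that stretch. On the sequence, the blind forecast that C4-C7 would change before N9-C7 along the path stays open: the calculation does not settle it.

At the product end the same two contacts of C7 are the ones to inspect, now with the cyano unit turned round. In the calculation, at 98% of the stretch of the path in which the bonds change the electronic energy at B3LYP-D3(BJ)/def2-SVP in the gas phase is 36.6 kcal/mol above the minimum at the reactant end of the path, with N9-C7 at 1.46 Å (bond order 0.92), C4-C7 at 2.30 Å (0.05).

There remains the course of the path as a whole, and here the blind forecast that the path would run in one stage holds: along the path the bonds change in one stage.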